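The eye of someone who sees only `CO[C@@H:1]([CH:8]=[CH2:7])[CH2:4][C:2](F)=[CH2:5]>>CO/[CH:1]=[CH:8]\[CH2:7][CH2:5][C:2](F)=[CH2:4]` goes at once to the methoxy group on C1. That carbon is one end of the bond that breaks, C1-C4. The new bond C7-C5 closes between the two terminal alkene carbons. C8-C1 rises to a double bond and C7-C8 drops to a single bond, while C4-C2 rises to a double bond and C2-C5 drops to a single bond. The fluorine stays on C2. The step drawn here, read from left to right, is a Cope rearrangement.

The forecaster reasoned that the oxygen would ease the breaking of C1-C4. It thought that a lone pair on oxygen should steady the partial radical or allylic character at C1 and weaken that bond in the reactant. The forecaster judged that the fluorine on C2 should have only a slight effect. It expected a barrier some way beneath that of the bare diene. It guessed a stretched length for each of C1-C4 and C7-C5. The forecaster reasoned that the step should release energy, and it expected the linked array of six atoms to keep the transition state central.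

What has to be known first is what kind of point stands at the top of the path. At the saddle point the reacting atoms form a ring of six atoms, in a chair. The calculation finds a single imaginary frequency of 497i cm-1 there, and the path has a single stage.

How stretched is the breaking bond? The path opens with C1-C4 at 1.56 Å at the reactant end of the path, and the optimised structure then has C1-C4 at 2.14 Å at the transition state. The forecast of 2.15 Å for C1-C4 was 0.01 Å too long, which counts as a hit.

The new bond comes next. The path closes with C7-C5 at 1.55 Å at the product end of the path, and the saddle point has C7-C5 at 2.18 Å at the transition state. The forecast of 2.25 Å for C7-C5 was 0.07 Å too long, which counts as a hit. The two lengths can now be set side by side: C1-C4 at the transition state, 2.14 Å, is shorter than C7-C5, 2.18 Å. How is the motion across the top shared? C7-C5 makes up 52% of the stretching of the two forming and breaking bonds in the imaginary mode, and C1-C4 makes up 48% of the stretching of the two forming and breaking bonds in the imaginary mode.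

Lengths alone leave open how much bonding is present, so a measure of bonding is needed. By bond order is meant the Wiberg bond order in the IAO basis, by charge the IAO charge, at B3LYP-D3(BJ)/def2-SVP. The saddle point shows a C7-C5 bond order of 0.41 at the transition state beside a C1-C4 bond order of 0.43.

C8-C1 and C4-C2 are the bonds drawn double in the product. At the saddle point they show a C8-C1 bond order of 1.35 at the transition state and a C4-C2 bond order of 1.39. C7-C8 and C2-C5 are the bonds drawn double in the reactant. Their values are a C7-C8 bond order of 1.49 at the transition state and a C2-C5 bond order of 1.45.

How far along the way do these values stand? C7-C5 has covered 42% of the way to its product bond order, and C1-C4 has covered 55% of the way to its product bond order. On average the two forming and breaking bonds stand at 48% of their change in bond order, with a synchronicity of 0.86 at the transition state. The blind forecast that the transition state would be central holds: this is a central transition state.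

The height remains, and its terms have to be fixed: unless something else is named, an energy here is an electronic energy at M06-2X/def2-TZVP on geometries from B3LYP-D3(BJ)/def2-SVP in the gas phase and a barrier is counted from the reactant at its lowest located minimum. The two ends of the path come into view with a reaction energy of -2.6 kcal/mol at M06-2X/def2-TZVP//B3LYP-D3(BJ)/def2-SVP in the gas phase, in electronic energy, between the reactant and the product, each at its lowest located minimum. And the climb? It comes out as a barrier of 37.0 kcal/mol at M06-2X/def2-TZVP//B3LYP-D3(BJ)/def2-SVP in the gas phase, in electronic energy, above the reactant at its lowest located minimum. The blind forecast of 30.0 kcal/mol for the barrier in electronic energy above the reactant at its lowest located minimum at M06-2X/def2-TZVP//B3LYP-D3(BJ)/def2-SVP in the gas phase was 7.0 kcal/mol too low.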